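As drawn, `N#C/[CH:6]=[CH:5]\[O:3][CH2:1][CH:4]=[CH2:8]` is an allyl vinyl ether. The oxygen O3 joins the methylene carbon C1 of the allyl group to the vinyl carbon C5, and the other vinyl carbon, C6, carries a cyano group. The allyl part continues from C1 through C4 to the terminal methylene C8 and bears nothing but hydrogen. In the product `N#C[C@@H:6]([CH2:8][CH:4]=[CH2:1])[CH:5]=[O:3]` the cyano group still sits on C6, which has become a stereocentre next to an aldehyde group built from C5 and O3. To get there, C6-C8 forms and O3-C1 breaks. C5-O3 rises to a double bond, as does C1-C4. C6-C5 drops to a single bond, and so does C4-C8. The reacting atoms form a ring of six atoms at the transition state, in a chair shape.

What would one expect from these structures alone? The forecaster reasoned that the cyano group on C6 would stabilise partial negative charge on the fragment from C6 through C5 to O3 as the carbon-oxygen bond loosens. It reasoned that the departing fragment could therefore carry charge, so that bond breaking should run ahead of bond making. The forecaster pictured a single passage through the ring with no intermediate, and it expected the transition state to lie midway. For the height of the climb, the forecaster argued that the cyano group should bring the barrier below that of an unsubstituted parent ether.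

Two conventions come before the numbers. Throughout, by bond order is meant the Wiberg bond order in the IAO basis, by charge the IAO charge. Further, energies are given in electronic energy at B3LYP-D3(BJ)/def2-SVP in the gas phase, unless something else is named, and a barrier is counted from the minimum at the reactant end of the path.

The path is followed from the reactant end, and the things to watch are the distance between C6 and C8 and the state of the ether linkage at C1. Near the start of the stretch, 2% into the stretch of the path in which the bonds change, the electronic energy at B3LYP-D3(BJ)/def2-SVP in the gas phase stands at 12.9 kcal/mol above the minimum at the reactant end of the path; C6-C8 is 2.79 Å long (bond order 0.03), O3-C1 is 1.50 Å long (0.85). The next matter is where the top of the profile stands and how the two bonds are placed there. In the calculation, the transition state comes at 42% of the stretch of the path in which the bonds change. On its position, the blind forecast that the transition state would be central holds: judged by how far the bond changes have come, the transition state is central. At that geometry the two bond changes can be set side by side: at the transition state, C6-C8 is less advanced than O3-C1. The same question can be put to the whole path. O3-C1 reaches half of its change at 34% of the stretch of the path in which the bonds change, whereas C6-C8 reaches half of its change at 60% of that stretch. As to the sequence, the blind forecast that O3-C1 would change before C6-C8 along the path holds: along the path C6-C8 lags behind O3-C1.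

Beyond the top, the quantities to look at are again the new carbon-carbon contact and what remains between O3 and C1. Close to the product end, 96% into the stretch of the path in which the bonds change, the electronic energy at B3LYP-D3(BJ)/def2-SVP in the gas phase stands at 2.5 kcal/mol above the minimum at the reactant end of the path; C6-C8 is 1.69 Å long (bond order 0.86), O3-C1 is 2.49 Å long (0.04). The blind forecast that the path would run in one stage holds: the path runs in one stage.

There remains the height of the profile. The path's own level yields a 27.4 kcal/mol barrier in electronic energy above the minimum at the reactant end of the path at B3LYP-D3(BJ)/def2-SVP in the gas phase. A single-point energy on the same geometries gives a 32.6 kcal/mol barrier in electronic energy above the minimum at the reactant end of the path at ωB97M-V/def2-TZVP//B3LYP-D3(BJ)/def2-SVP in the gas phase. Regarding the first of these values, the blind forecast of 24.0 kcal/mol for the barrier in electronic energy above the minimum at the reactant end of the path at B3LYP-D3(BJ)/def2-SVP in the gas phase lies 3.4 kcal/mol under the calculated value.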